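The forecaster could see the two drawn molecules, the list of bonds that change, the level of theory and the medium; it could see no energy, no length and no bond order from the calculation. The drawn structures say this much. In the words used from here on, partner A is `[O-:4][N+:3]#[C:2]C(F)(F)F`, which bears C2, N3 and O4, and partner B is `O=[N+]([O-])/[CH:6]=[CH:8]/C1CC1`, which bears C6 and C8. In partner A the carbon C2 bears a trifluoromethyl group and is triply bonded to N3, which carries a formal positive charge and is joined to the formally negative O4. In partner B the carbon C6 bears a nitro group and the carbon C8 a cyclopropyl group. Two new bonds are needed for the product `O=[N+]([O-])[C@@H:6]1[C:2](C(F)(F)F)=[N:3][O:4][C@H:8]1C1CC1`: C2-C6 forms and O4-C8 forms. The atoms C2, N3, O4, C8 and C6 then make up a ring of five atoms in the drawn product.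

The forecaster reasoned that the trifluoromethyl group would drain density from partner A and make C2 electrophilic. It reasoned that the nitro group would leave partner B short of electrons too, and that the cyclopropyl group would give some density back. The forecaster thought that partner B would act as the nucleophile through C6. The carbon-carbon contact was therefore expected to be the tighter of the two at the saddle point, and the oxygen-carbon contact was expected to stay wider. The forecaster argued that O4 would be the less reactive end of partner A. For the barrier, the forecaster assumed a low electronic cost for additions of this kind. It expected the pairing of two partners that both carry acceptor groups to add to that cost, and it expected the entropy given up when two molecules become one to add further to the free energy. The forecaster judged that both new bonds would still be beyond their final lengths with the ring only partly shaped, and it concluded that the transition state would be central.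

The geometry comes before the energy. In the optimised saddle point, where the reacting atoms form a ring of five atoms, the carbon-carbon contact appears as C2-C6 at 2.17 Å at the transition state. On this distance, the forecast of 2.20 Å for C2-C6 was 0.03 Å too long, which counts as a hit. The second contact of the ring is O4-C8 at 2.40 Å. The forecast of 2.45 Å for O4-C8 was 0.05 Å too long, which counts as a hit. For reference, the finished ring has C2-C6 at 1.50 Å at the product end of the path and O4-C8 at 1.47 Å.

The height of the saddle point needs a convention: unless something else is named, an energy here is a free energy (harmonic, 1 M) at ωB97M-V/def2-TZVP on geometries from B3LYP-D3(BJ)/def2-SVP in the gas phase, and a barrier is counted from the separated molecules. The calculation finds a 24.6 kcal/mol barrier in free energy (harmonic, 1 M) above the separated molecules at ωB97M-V/def2-TZVP//B3LYP-D3(BJ)/def2-SVP in the gas phase. As to that height, the blind forecast of 24.0 kcal/mol for the barrier in free energy (harmonic, 1 M) above the separated molecules at ωB97M-V/def2-TZVP//B3LYP-D3(BJ)/def2-SVP in the gas phase was 0.6 kcal/mol too low, which counts as a hit.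

The remaining question is how far bonding has come at the saddle point. A definition is needed here: by bond order is meant the Wiberg bond order in the IAO basis, by charge the IAO charge, at B3LYP-D3(BJ)/def2-SVP. Bond by bond, C2-C6 stands at 30% of its change in bond order at the transition state, and O4-C8 stands at 22% of its change in bond order. Over the pair, the two forming bonds have made 26% of their change in bond order on average. Concerning the place of the saddle point along the path, the blind forecast that the transition state would be central does not hold: this is an early transition state.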